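Let us draw the two partners and the ring they give, and read off what sits on each reacting atom: `C/[CH:7]=[N+:2](/C)[O-:1].O=[N+]([O-])[C:8]1=[CH:9]CCC1>>C[C@@H:7]1[N:2](C)[O:1][C@:8]2([N+](=O)[O-])CCC[C@H:9]12`.

Take the partner on the left. C7 carries a methyl group and one hydrogen and is joined by a double bond to N2. N2 bears the formal positive charge, another methyl group and O1, and O1 bears the formal negative charge. Now the partner on the right. C8 carries the nitro group and belongs to a five-membered carbon ring; its neighbour C9, across the double bond, carries one hydrogen and a ring methylene group.

The step drawn here, read from left to right, is a 1,3-dipolar cycloaddition of a nitrone to an alkene. The group on the reacting carbon of the ring sits under the dipole's middle atom, and the ring that holds the reacting double bond points away from that atom.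

Now the bonds, as drawn. Two bonds form, C7-C9 and O1-C8, and the atoms C7, N2, O1, C8 and C9 close into a new five-membered ring. C7-N2 drops to a single bond. C9-C8 drops to a single bond. The drawn product holds two five-membered rings that share C8 and C9, with the nitro group still on C8 and the methyl group still on C7. Three things are open for us: the place of the transition state, its height, and how the two new bonds share the stretch.

Two conventions go on the board. Here the level is B3LYP-D3(BJ)/def2-SVP in the gas phase, energies are told in electronic energy and a barrier is measured from the complex of the two partners, save where something else is named. The bond orders are of Wiberg's kind, in the IAO basis and the charges are IAO charges.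

We take C7-C9 and O1-C8 as our two gauges and read them near the reactant end. 4% of the way along the stretch of the path in which the bonds change, the electronic energy at B3LYP-D3(BJ)/def2-SVP in the gas phase lies 7.8 kcal/mol above the complex of the two partners; C7-C9 measures 2.75 Å (bond order 0.07), O1-C8 measures 2.56 Å (0.05).

Where on the way does the transition state lie? The transition state lies at 45% of the stretch of the path in which the bonds change.

And how high does it stand? The calculation finds a barrier of 17.0 kcal/mol at B3LYP-D3(BJ)/def2-SVP in the gas phase, in electronic energy, above the complex of the two partners. Beside it stands a barrier of 22.0 kcal/mol at ωB97M-V/def2-TZVP//B3LYP-D3(BJ)/def2-SVP in the gas phase, in electronic energy, above the complex of the two partners.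

Judged by the bonds themselves, how far has the transition state come? Judged by how far the bond changes have come at the transition state, 37% on average (under 40% early, over 60% late), the transition state is early; the per cent of the stretch says where it lies on the way, which is another measure.

Which of the two new bonds has come further at that point? At the transition state, C7-C9 is further along than O1-C8.

Over the whole stretch, do C7-C9 and O1-C8 change together or one after the other? Along the path O1-C8 lags behind C7-C9.

At what place on the stretch does each of them reach its midpoint? C7-C9 is half changed at 47% of the stretch of the path in which the bonds change; O1-C8 is half changed at 68% of that stretch.

The path has a single stage.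

We return to our two gauges, C7-C9 and O1-C8, once more, close to the far edge of the stretch. 98% of the way along the stretch of the path in which the bonds change, the electronic energy at B3LYP-D3(BJ)/def2-SVP in the gas phase lies 11.3 kcal/mol below the complex of the two partners; C7-C9 measures 1.58 Å (bond order 0.94), O1-C8 measures 1.49 Å (0.90).

At 98% of that stretch the path is not yet at its end: the energy there lies 8.7 kcal/mol above the minimum at the product end of the path.

The step as a whole comes out with a reaction energy of -20.0 kcal/mol at B3LYP-D3(BJ)/def2-SVP in the gas phase, in electronic energy, between the minima at the two ends of the path.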